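`CC(C)(C)[C:5]1=[CH:6][C@H:4](C)[C:3](=O)[O:1][CH2:2]1>>CC(C)(C)[C:5](/[CH:6]=[CH:4]\C)=[CH2:2].O=[C:3]=[O:1]`

`C[C@@H:4]1[CH:6]=[C:5](C(F)(F)F)[CH2:2][O:1][C:3]1=O>>C/[CH:4]=[CH:6]\[C:5](C(F)(F)F)=[CH2:2].O=[C:3]=[O:1]`

The two reactions drawn here belong to one class: read from left to right, each is a retro-hetero-Diels-Alder loss of carbon dioxide from a 3,6-dihydro-2-pyranone to a diene.

The single change between the two structures is the group on C5: a tert-butyl group in the tert-butyl member, a trifluoromethyl group in the trifluoromethyl member. Each starting molecule is a ring of six atoms, a cyclic ester with one carbon-carbon double bond. Going round the ring, C5 is double-bonded to C6; C6 is joined to C4, which carries a methyl group; C4 is joined to the carbonyl carbon C3; C3 is joined to the ring oxygen O1; O1 is joined to the methylene carbon C2, and C2 is joined back to C5. In both members the same bonds change. C4-C3 and C2-O1 break, and no new link between atoms forms. C6-C5 drops to a single bond. C4-C6 rises to a double bond, and C5-C2 rises to a double bond. O1-C3 rises to a double bond as well. The changed group stands on C5, an atom at neither broken bond, and directly next to C2, an atom at one of them. The products are carbon dioxide, made of C3, O1 and the carbonyl oxygen, and a diene, with the methyl group on C4, the changed group on C5 and a methylene end at C2.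

No structure is optimised anew for either level: the geometries are those of B3LYP-D3(BJ)/def2-SVP; gaps of 1.0 kcal/mol or less are left uncalled; the zero of both barriers is the reactant at its lowest located minimum; the numbers compared are electronic energies in the gas phase.

The barriers at B3LYP-D3(BJ)/def2-SVP are 45.8 kcal/mol for the tert-butyl member and 47.0 kcal/mol for the trifluoromethyl member; the tert-butyl member's is the lower by 1.2 kcal/mol.

At B3LYP-D3(BJ)/def2-TZVP the barrier is 43.0 kcal/mol for the tert-butyl member and 43.4 kcal/mol for the trifluoromethyl member; with 0.4 kcal/mol between the two, the barriers are too close to call.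

Set against B3LYP-D3(BJ)/def2-SVP, B3LYP-D3(BJ)/def2-TZVP moves the tert-butyl member's barrier by -2.8 kcal/mol and the trifluoromethyl member's by -3.6 kcal/mol; the gap between the two, counted as the trifluoromethyl member's barrier less the tert-butyl member's, changes from +1.2 kcal/mol to +0.4 kcal/mol, by 0.8 kcal/mol.

Across 387 counted pairs of 306 reactions in this class, barriers move by 3.0 kcal/mol in the median, gaps by 0.4 kcal/mol, each taken without its sign; in eight of ten pairs the gap moves by 0.8 kcal/mol at most; the order that is called at B3LYP-D3(BJ)/def2-SVP, in 267 pairs, stands at B3LYP-D3(BJ)/def2-TZVP in 244, is turned round in none and is too close to call in 23; this pair is among those counted.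

As for a further pair of this class, the gap at B3LYP-D3(BJ)/def2-SVP carries over to B3LYP-D3(BJ)/def2-TZVP as it is, within 0.8 kcal/mol in eight cases of ten; the barriers themselves move at least twice as far: 3.0 kcal/mol in the median against 0.4 kcal/mol; these numbers leave aside how near either level comes to the truth.

With 0.8 kcal/mol, the move of this pair's gap lies within the allowance of 0.8 kcal/mol; the order of the two is called at B3LYP-D3(BJ)/def2-SVP and too close to call at B3LYP-D3(BJ)/def2-TZVP.

How often such an estimate holds was counted on some computed cases of the class; for further cases it may hold less often.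

The barriers are better taken from ωB97M-V/def2-TZVP, which on the same geometries gives 52.3 kcal/mol for the tert-butyl member and 52.5 kcal/mol for the trifluoromethyl member.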